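`COC[C:6]#[N+:7][CH-:3][C:9]1=[C:1]([CH3:2])CCCC1`

A methoxymethyl group sits on C6 and a methyl group, C2, sits on C1 in the step drawn as `COC[C:6]#[N+:7][CH-:3][C:9]1=[C:1]([CH3:2])CCCC1>>COC/[CH:6]=[N:7]/[CH:3]=[C:9]1/CCCC[C:1]1=[CH2:2]`. As drawn, from left to right, this step is a [1,6] shift of hydrogen from a methyl group, cis to the dipole on the far carbon of the vinyl group, to the nitrile carbon of a C-vinyl nitrile ylide, giving a 2-azatriene. The reactant links C6, N7 and C3 in a chain attached to a six-membered carbon ring. C6 is triply bonded to N7, which carries the formal positive charge, and C3 carries the formal negative charge and one hydrogen. C3 is bonded to the ring carbon C9, and C9 is doubly bonded to the neighbouring ring carbon C1. H2 is one of the three hydrogens on C2. H2 passes from C2 to C6: the H2-C2 bond breaks and the H2-C6 bond forms. C2-C1 rises to a double bond, leaving C2 as a methylene end. C9-C3 rises to a double bond, and C1-C9 drops to a single bond. The triple bond between carbon and nitrogen in the reactant is drawn as a double bond in the product, and the product carries no formal charges. In the product, the adjacent ring carbons C1 and C9 each bear a double bond outside the ring. One level serves throughout, B3LYP-D3(BJ)/def2-SVP, and the energies are electronic; no structure was relaxed in a solvent model: each such model acts on the gas-phase geometries as they are; the zero of every barrier is the reactant at its lowest located minimum. This step has a barrier of 15.0 kcal/mol in a conductor-like polarizable continuum model of acetonitrile and one of 15.6 kcal/mol in the SMD (solvation model based on density) continuum model of acetonitrile: a change of +0.6 kcal/mol. Among the steps counted for the class, 166 in all, the median shift of the barrier is +0.6 kcal/mol; eight of ten lie between +0.5 kcal/mol and +0.8 kcal/mol; this step is one of the counted; it lies within that span. As for a further step of this class, the barrier in the conductor-like model of acetonitrile plus 0.6 kcal/mol serves as the estimate of the one in the SMD model of acetonitrile, in most cases within 0.2 kcal/mol, the span's greatest distance from the median; the margin is as wide as the shift scatters in the class and says nothing of a model's accuracy. For the step at hand, 15.0 kcal/mol plus 0.6 kcal/mol gives 15.6 kcal/mol, the very value computed in the SMD model of acetonitrile, to the tenth; with nothing added the gap would be 0.6 kcal/mol.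

How often such an estimate holds was counted on some computed cases of the class; for further cases it may hold less often.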